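Read as drawn, `CS(=O)(=O)[C:3]([CH:7]=[CH2:8])=[CH2:2].CCC[CH:9]=[O:4]>>CCC[C@@H:9]1[CH2:2][C:3](S(C)(=O)=O)=[CH:7][CH2:8][O:4]1` places a methylsulfonyl group on C3 of the four-carbon chain, directly beside the terminal methylene carbon C2 and beside C7. The other terminal methylene carbon, C8, carries no group other than its hydrogens, and it is joined to C7, which bears a single hydrogen. In the second molecule a propyl group and a hydrogen sit on the carbonyl carbon C9, whose partner is the oxygen O4. The step drawn here, read from left to right, is a hetero-Diels-Alder reaction of a diene with a heterodienophile. C2-C9 and C8-O4 are the two new bonds, and the drawn product contains a six-membered ring of C2, C3, C7, C8, O4 and C9. Within that ring C3-C7 rises to a double bond, while C2-C3, C7-C8 and C9-O4 each drop to a single bond.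

The saddle point and the minima on both sides were optimised at B3LYP-D3(BJ)/def2-SVP, and every other level discussed here is a single point on those geometries. At the saddle point the reacting atoms form a ring of six atoms, and the transition state is exo, with propyl as the reference group. How high is the barrier for this step, and what reaction energy belongs to it? How far do those numbers differ from level to level?

Here the level is B3LYP-D3(BJ)/def2-SVP in the gas phase, energies are told in electronic energy and a barrier is measured from the separated molecules, save where something else is named. The calculation arrives at a barrier that comes to 21.6 kcal/mol above the separated molecules, in electronic energy at B3LYP-D3(BJ)/def2-SVP in the gas phase. For the step as a whole, this level has a -29.2 kcal/mol reaction energy between the separate, relaxed molecules of the two sides, in electronic energy at B3LYP-D3(BJ)/def2-SVP in the gas phase.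

What, then, does a single point with ωB97M-V/def2-TZVP give for this saddle point? This treatment yields a barrier that comes to 26.6 kcal/mol above the separated molecules, in electronic energy at ωB97M-V/def2-TZVP//B3LYP-D3(BJ)/def2-SVP in the gas phase. The step as a whole here carries a -30.6 kcal/mol reaction energy between the separate, relaxed molecules of the two sides, in electronic energy at ωB97M-V/def2-TZVP//B3LYP-D3(BJ)/def2-SVP in the gas phase. Set against B3LYP-D3(BJ)/def2-SVP, ωB97M-V/def2-TZVP//B3LYP-D3(BJ)/def2-SVP raises the barrier, counted from the separated molecules, by 5.0 kcal/mol; both barriers are in electronic energy in the gas phase.

Another single point on the same geometries returns a barrier that comes to 26.3 kcal/mol above the separated molecules, in electronic energy at ωB97X-D/6-311+G(d,p)//B3LYP-D3(BJ)/def2-SVP in the gas phase. Between the two sides of the step stands a -30.4 kcal/mol reaction energy between the separate, relaxed molecules of the two sides, in electronic energy at ωB97X-D/6-311+G(d,p)//B3LYP-D3(BJ)/def2-SVP in the gas phase. Set against B3LYP-D3(BJ)/def2-SVP, ωB97X-D/6-311+G(d,p)//B3LYP-D3(BJ)/def2-SVP raises the barrier, counted from the separated molecules, by 4.7 kcal/mol; both barriers are in electronic energy in the gas phase.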